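`CO[C:2](=[CH2:6])[O:4][CH2:9][C:5](c1ccncc1)=[CH2:1]`

What does the group on C5 do to the barrier and the transition state when 4-pyridyl is replaced by 3-cyanophenyl?

The 4-pyridyl member is drawn as `CO[C:2](=[CH2:6])[O:4][CH2:9][C:5](c1ccncc1)=[CH2:1]>>CO[C:2]([CH2:6][CH2:1][C:5](c1ccncc1)=[CH2:9])=[O:4]`, and the 3-cyanophenyl member starts from `CO[C:2](=[CH2:6])[O:4][CH2:9][C:5](c1cccc(C#N)c1)=[CH2:1]`. In both reactants C2 bears a methoxy group and O4, and a double bond joins C2 to the methylene end C6. O4 is bonded to the methylene C9, C9 is bonded to C5, and a double bond joins C5 to the methylene end C1. C5 also bears the aryl ring, and this ring is the one thing that differs between the two members. The 4-pyridyl ring has its ring nitrogen para to C5, while the 3-cyanophenyl ring carries its cyano group meta to C5.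

Comparing the two sides of the arrow, C6-C1 forms and O4-C9 breaks. C2-O4 rises to a double bond and C9-C5 rises to a double bond, while C6-C2 drops to a single bond and C5-C1 drops to a single bond. The ring on C5 stands on neither end of a bond that forms or breaks. C5 is next to C1, which gains a bond, and next to C9, which loses one.

The forecaster reasoned that the central carbon of the allyl unit would be the one position with no part in bond making or breaking. It reasoned that a group there should perturb the barrier much less than a group on a terminal carbon. The forecaster expected the 4-pyridyl ring to conjugate with the reactant double bond and with the allylic fragment of the transition state in nearly the same way. It argued that the loss and gain of conjugation should largely cancel along the path. The forecaster thought that the meta cyano group would withdraw mainly inductively and to a comparable extent at both points. The forecaster concluded that the two barriers should come out about the same.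

Unless the sentence names something else, read every energy as electronic energy at ωB97M-V/def2-TZVP on geometries from B3LYP-D3(BJ)/def2-SVP in the gas phase and every barrier as measured from the reactant at its lowest located minimum. The blind forecast that the two barriers would come out about the same does not hold: the barrier in electronic energy above the reactant at its lowest located minimum at ωB97M-V/def2-TZVP//B3LYP-D3(BJ)/def2-SVP in the gas phase for the 3-cyanophenyl member, 22.7 kcal/mol, is lower than that for the 4-pyridyl member, 23.9 kcal/mol. On the size of the difference, the blind forecast of 0.4 kcal/mol for the gap between the two barriers in electronic energy above the reactant at its lowest located minimum at ωB97M-V/def2-TZVP//B3LYP-D3(BJ)/def2-SVP in the gas phase came out 0.8 kcal/mol too small. From one member to the other, the barrier in electronic energy above the reactant at its lowest located minimum at ωB97M-V/def2-TZVP//B3LYP-D3(BJ)/def2-SVP in the gas phase of the 3-cyanophenyl member lies 1.2 kcal/mol below that of the 4-pyridyl member.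

Bond orders are Wiberg bond orders in the IAO basis and charges are IAO charges, at B3LYP-D3(BJ)/def2-SVP. C1 stands next to C5, and C6-C1 is the bond it forms. At the saddle points, C6-C1 at the transition state of the 3-cyanophenyl member, 2.38 Å, is longer than that bond at the transition state of the 4-pyridyl member, 2.33 Å. C9 is the other neighbour of C5 among the reacting atoms, and O4-C9 is the bond it loses. For that bond, O4-C9 at the transition state of the 4-pyridyl member, 1.77 Å, is shorter than that bond at the transition state of the 3-cyanophenyl member, 1.81 Å. Along the path, the transition state is early in both members. Turning to the atoms at the ends of these two bonds, the two members are about the same in the charge on C6, the charge on O4, the charge on C9 and the charge on C1, all at the transition state.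

At the end of the step stands the ester product, and here the reaction energy in electronic energy between the reactant and the product, each at its lowest located minimum at ωB97M-V/def2-TZVP//B3LYP-D3(BJ)/def2-SVP in the gas phase for the 4-pyridyl member, -37.2 kcal/mol, and that for the 3-cyanophenyl member, -37.0 kcal/mol, are about the same. A final comparison of the two barriers closes the answer: the barrier in electronic energy above the reactant at its lowest located minimum at B3LYP-D3(BJ)/def2-SVP in the gas phase for the 4-pyridyl member, 20.5 kcal/mol, is higher than that for the 3-cyanophenyl member, 18.7 kcal/mol.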